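The acetyl member pairs the dipole `C/[N+:9]([CH2-:5])=[CH:4]/[C:7](C)=O` with the alkene `C/[CH:2]=[CH:1]/CC#N`, and the vinyl member pairs the dipole `C=C/[CH:4]=[N+:9](/C)[CH2-:5]` with the same alkene. In each dipole, N9 stands in the middle, between the methylene end C5 and the carbon C4. On the alkene, C2 bears a methyl group and C1 a cyanomethyl group. The acetyl member reacts as drawn in `C/[N+:9]([CH2-:5])=[CH:4]/[C:7](C)=O.C/[CH:2]=[CH:1]/CC#N>>C[N:9]1[CH2:5][C@@H:2](C)[C@H:1](CC#N)[C@@H:4]1[C:7](C)=O`. Two new bonds, C4-C1 and C5-C2, close a ring of five atoms. The group that varies sits directly on C4, an atom that gains a bond.

The forecaster reasoned that the alkene was neither a good acceptor nor a good donor. It expected the filled orbital of the dipole to push into the empty orbital of the alkene. The forecaster judged that the barrier would depend on how high that orbital sat and on how much stabilisation the dipole gave up. It reasoned that the acetyl group would pull electron density out of the dipole and lower its filled orbital. The forecaster argued that this stabilisation would be forfeited once C4 became tetrahedral. The vinyl group should extend the conjugation without withdrawing density and should raise that filled orbital. The forecaster concluded that the vinyl member would have the lower barrier and put a size on the gap.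

The level is ωB97M-V/def2-TZVP//B3LYP-D3(BJ)/def2-SVP in the gas phase, the energies are given in electronic energy and a barrier is counted from the separated molecules, unless something else is named. Now the two barriers. The blind forecast that the vinyl member would have the lower barrier holds: the barrier in electronic energy above the separated molecules at ωB97M-V/def2-TZVP//B3LYP-D3(BJ)/def2-SVP in the gas phase for the vinyl member, 3.3 kcal/mol, is lower than that for the acetyl member, 7.4 kcal/mol. As for the size of the gap, the blind forecast of 3.0 kcal/mol for the gap by which the vinyl member would lie below the other, both barriers taken in electronic energy above the separated molecules at ωB97M-V/def2-TZVP//B3LYP-D3(BJ)/def2-SVP in the gas phase, came out 1.1 kcal/mol too small, which counts as a hit. Between the two members, the calculation finds that the barrier in electronic energy above the separated molecules at ωB97M-V/def2-TZVP//B3LYP-D3(BJ)/def2-SVP in the gas phase of the acetyl member lies 4.1 kcal/mol above that of the vinyl member.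

The optimised transition state of the vinyl member is endo, and that of the acetyl member is endo and s-cis. By bond order is meant the Wiberg bond order in the IAO basis, at B3LYP-D3(BJ)/def2-SVP. The bond at the varied carbon is C4-C1. The share of its change in bond order that C4-C1 has made at the transition state of the vinyl member, 20%, and that at the transition state of the acetyl member, 22%, are about the same. The other new bond is C5-C2, at the methylene end of the dipole. The share of its change in bond order that C5-C2 has made at the transition state of the acetyl member, 45%, is larger than that at the transition state of the vinyl member, 33%. Within the acetyl member, at the transition state of the acetyl member, C4-C1 is less advanced than C5-C2. Over both forming bonds, the mean share of their change in bond order that the two forming bonds have made at the transition state of the acetyl member, 33%, is larger than that at the transition state of the vinyl member, 27%. On how evenly the two bonds change, the synchronicity at the transition state of the vinyl member, 0.76, is larger than that at the transition state of the acetyl member, 0.66. Placed on the path, the transition state is early in both members.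

The step ends at the ring. At that end, the reaction energy in electronic energy between the separate, relaxed molecules of the two sides at ωB97M-V/def2-TZVP//B3LYP-D3(BJ)/def2-SVP in the gas phase for the acetyl member, -55.6 kcal/mol, is higher than that for the vinyl member, -68.7 kcal/mol. A second pair of barriers stands beside the first: the barrier in electronic energy above the separated molecules at B3LYP-D3(BJ)/def2-SVP in the gas phase for the vinyl member, -0.6 kcal/mol, is lower than that for the acetyl member, 1.7 kcal/mol.

Does the progress of C5-C2 at the transition state go along with the barrier in this pair?

In this pair the lower barrier in electronic energy above the separated molecules at ωB97M-V/def2-TZVP//B3LYP-D3(BJ)/def2-SVP in the gas phase goes with the smaller share of its change in bond order that C5-C2 has made at the transition state.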